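In `C/[N+:4]([CH2-:3])=[CH:1]/C#N.C[CH:8]=[CH2:6]>>C[N:4]1[CH2:3][C@H:8](C)[CH2:6][C@@H:1]1C#N`, a cyano group and a hydrogen sit on C1 and a methyl group sits on N4, while C3 is a methylene end; on the alkene, C8 bears a methyl group and C6 is a methylene end. The step drawn here, read from left to right, is a 1,3-dipolar cycloaddition of an azomethine ylide to an alkene. The ylide `[CH2-:3]/[N+:4](C)=[CH:1]\C#N` is drawn with a positive charge on N4 and a negative charge on C3, and N4 is doubly bonded to C1. Its partner `[CH2:6]=[CH:8]C` is propene, with C6 and C8 as the two alkene carbons. The product `C[C@@H:8]1[CH2:6][C@H:1](C#N)[N:4](C)[CH2:3]1` is an uncharged pyrrolidine, a five-membered ring of N4, C3, C8, C6 and C1. Two bonds are new on the product side, C1-C6 and C3-C8, and no bond breaks. C6-C8 drops to a single bond, and the ylide's double bond to nitrogen is drawn single in the product. C1 and C8 are stereocentres in the product as drawn. The energies are electronic, in the gas phase; one set of geometries, optimised at B3LYP-D3(BJ)/def2-SVP, serves both levels; each reaction energy is taken between the separate, relaxed molecules of the two sides. From M06-2X/def2-TZVP to ωB97M-V/def2-TZVP this step's reaction energy goes from -59.1 kcal/mol to -63.2 kcal/mol, a shift of -4.1 kcal/mol. For this class (449 counted steps), shifts run from -5.3 kcal/mol to -3.6 kcal/mol in eight cases of ten, with a median of -4.5 kcal/mol; this step is among those counted and lies inside that span. On a further step of the class, the estimate of the reaction energy at ωB97M-V/def2-TZVP is the value at M06-2X/def2-TZVP less 4.5 kcal/mol, allowing 0.9 kcal/mol (how far that span reaches from its median); the margin tells how well the one level can stand in for the other in this class, not how accurate either is. On this step: -59.1 kcal/mol less 4.5 kcal/mol gives -63.6 kcal/mol, where ωB97M-V/def2-TZVP gives -63.2 kcal/mol, a gap of 0.4 kcal/mol, inside the margin.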